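`CS[C:9](=[S:3])[O:5][c:8]1cccc(C=O)c1`

At the transition state, how much of C8-O5 is gone and how much of C8-S3 is there?

The step as drawn: `CS[C:9](=[S:3])[O:5][c:8]1cccc(C=O)c1>>CS[C:9]([S:3][c:8]1cccc(C=O)c1)=[O:5]`

As drawn, from left to right, this step is a 1,3 shift of an aryl group from oxygen to sulfur in O-aryl thiono compounds.

Reading the structures: C8 is the ring carbon, and it carries O5 on the left and S3 on the right. The aldehyde group sits meta to C8 and stands outside the reacting atoms. C9 lies between O5 and S3 and also carries the methylthio group. On the left, C9 has its double bond to S3; on the right, its double bond is to O5. So C8-S3 forms, C8-O5 breaks, O5-C9 rises to a double bond and C9-S3 drops to a single bond.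

Things to settle: how long are the two bonds at C8 at the transition state, how far has each come, and where does the charge go? Then, how high is the barrier, and where does the step end?

Start with the ends of the path, which have C8-O5 measuring 1.39 Å at the reactant end of the path and C8-S3 measuring 1.78 Å at the product end of the path. The transition state has C8-S3 at 2.30 Å and C8-O5 at 1.86 Å at the transition state.

Now the bonding. Bond orders are Wiberg bond orders in the IAO basis and charges are IAO charges, at B3LYP-D3(BJ)/def2-SVP. At C8, the structure has C8-S3 with a bond order of 0.53 at the transition state and C8-O5 with a bond order of 0.43. Around C9, the same structure has O5-C9 with a bond order of 1.42 and C9-S3 with a bond order of 1.32.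

How far has each bond at C8 come? C8-S3 has covered 51% of the way to its product bond order, and C8-O5 has covered 55% of the way to its product bond order. At the transition state, C8-O5 and C8-S3 are about equally far along. Overall, this is a central transition state, and the path runs in one stage.

Where does the charge go as C8 changes partners? Sulfur first: the calculation has a charge of -0.15 e on S3 at the reactant end of the path and a charge of -0.04 e on S3 at the transition state. For oxygen, the pair is a charge of -0.29 e on O5 at the reactant end of the path and a charge of -0.37 e on O5 at the transition state.

Now the energies. Here the level is ωB97M-V/def2-TZVP//B3LYP-D3(BJ)/def2-SVP in the gas phase, energies are told in electronic energy and a barrier is measured from the minimum at the reactant end of the path, save where something else is named.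

How high is the climb? This step has a barrier that comes to 40.9 kcal/mol above the minimum at the reactant end of the path, in electronic energy at ωB97M-V/def2-TZVP//B3LYP-D3(BJ)/def2-SVP in the gas phase.

And where does it end? The calculation closes the step with a reaction energy that comes to -14.5 kcal/mol between the minima at the two ends of the path, in electronic energy at ωB97M-V/def2-TZVP//B3LYP-D3(BJ)/def2-SVP in the gas phase.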